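Faced with `c1nccc(-c2cn(c3c2c(nc[n:6]3)N)C)c1.C=C[CH2:9][Br:5]>>c1cc(ccn1)-c1cn(c2c1c(N)nc[n+:6]2[CH2:9]C=C)C.[Br-:5]`, the forecaster thought that two neutral partners would become a cation and an anion. The change drawn is a halide displacement at carbon by a pyridine-type nitrogen. N6-C9 forms and C9-Br5 breaks. In the drawn product, N6 bears the allyl group and a formal positive charge, and bromine stands alone as bromide.

The forecaster pictured N6 using its in-plane lone pair to attack C9 from behind as bromide left. It reasoned that only the attraction within the developing ion pair would stabilise that separation of charge. This separation was thought to raise the barrier. Several features were thought to lower it. The forecaster reasoned that the neighbouring pi system of the allyl group would overlap with the partly vacant orbital at C9. Bromide should be a good leaving group. The forecaster judged that the amino group and the ring nitrogen bearing the methyl group would push density into the ring and make N6 fairly electron-rich. The large ring system should also help to stabilise the charge-separated transition state. The forecaster expected only a small penalty from the methyl group on one side of N6. The forecaster reasoned that an uphill step should have a late and strongly ionic transition state. It expected C9-Br5 to be strongly stretched there. It also expected N6-C9 to be fairly advanced and clearly longer than in the product.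

Behind coordinates and energies stands a neural network potential named OrbMol v2. The scale is gas-phase free energy (298 K, 1 atm, low modes treated after Grimme), from the two partners' complex, unless noted. For the step as drawn, the calculation finds a 37.3 kcal/mol barrier. The blind forecast of 23.0 kcal/mol for the barrier lay 14.3 kcal/mol too low. One starting conformer underlies the barrier.

Now the two changing bonds. Wiberg bond orders and charges are from GFN2-xTB. Take the bond to bromine. The computed reactant has C9-Br5 measuring 1.96 Å in the path's first minimum. The saddle point has a C9-Br5 bond order of 0.42 at the saddle, with C9-Br5 measuring 2.58 Å at the saddle point. The forecast of 2.50 Å for C9-Br5 turned out 0.08 Å too short.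

The bond to nitrogen is the remaining question. The optimised product has N6-C9 of length 1.46 Å at the product end of the path. At the saddle point the calculation yields an N6-C9 bond order of 0.39 in the transition state, with an N6-C9 distance of 1.93 Å at the saddle point. The forecast of 2.05 Å for N6-C9 ended up 0.12 Å too long. The potential imitates ωB97M-V/def2-TZVPD.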